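The first thought on seeing the structures concerns their charges: `C(O)([C@@H](C[C@@H]1N(c2ccccc2)N=C(C1)[C@@](OC)([NH+:1]1CCCC1)[O-:9])N)=O.c1c[nH:4][c:5](=[O:2])cc1>>[OH:9][C@]([N:1]1CCCC1)(C1C[C@@H](N(N=1)c1ccccc1)C[C@H](C(=O)O)N)OC.c1ccc[c:5]([OH:2])[n:4]1`. In kind, the step is a proton relay through 2-pyridone which converts a zwitterionic tetrahedral adduct into the neutral form. In the substrate one carbon carries a methoxy group, the negatively charged O9 and the positively charged N1, and H1 sits on N1. N1 belongs to a five-membered saturated ring. In the pyridone, H4 sits on the ring nitrogen N4 and O2 is attached to C5. Two bonds form, O9-H4 and H1-O2, and two break, N1-H1 and N4-H4. O2-C5 becomes single.

The forecaster judged an alkoxide beside an ammonium centre to be a very high-energy arrangement. It reasoned that only the pyridone would be there to stabilise it. The forecaster thought that removing this charge separation would release a great deal of energy. The transition state should therefore be early and low. The forecaster assumed that the two partners would need little reorganisation for the shuttle. The forecaster reasoned that the alkoxide was by far the strongest base present, so it should pull H4 off N4 first. The pyridone oxygen O2 would then become basic enough to strip H1 from N1. H4 should therefore be mostly on O9 at the saddle, with O9-H4 only slightly longer than a normal hydroxyl bond. The N1-H1 bond should be stretched but largely intact, because the neutral amine should be released late. The forecaster expected that bond to be clearly longer than a normal ammonium bond.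

Behind both energies and geometries stands the neural network potential OrbMol v2. As for the energies, counting starts at the starting minimum, in gas-phase free energy (low modes after Grimme, 298 K, 1 atm), unless said otherwise; at the start of the path the molecules lie together as a single complex. The computed step has a barrier of 1.6 kcal/mol. The blind forecast of 3.0 kcal/mol for the barrier proved 1.4 kcal/mol too high. The energy balance of the step is a reaction energy of -1.5 kcal/mol, between the path's two minima, the products lying together as one complex. At this level, and between these minima, the step releases less energy than the forecaster expected. The path started from one initial conformer.

Now the geometry. In the reactant both protons sit on nitrogen, with N1-H1 at 1.05 Å at the start of the path and an N4-H4 distance of 1.05 Å at the reactant end. At the transition state the proton H4 stands at an N4-H4 distance of 1.34 Å in the transition structure. Toward the oxygen of the substrate, the same proton shows O9-H4 at 1.16 Å at the saddle point. The forecast of 1.10 Å for O9-H4 came out 0.06 Å too short. The product has O9-H4 of length 0.99 Å at the product end. On the pyridone side, H1-O2 at the transition state, 1.48 Å, is longer than O9-H4, 1.16 Å. The hydroxyl group of the second product has H1-O2 of length 1.01 Å at the product end.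

The bond orders are Wiberg values, from GFN2-xTB. The two bonds that form show an O9-H4 bond order of 0.51 in the transition structure and an H1-O2 bond order of 0.20. The two bonds that break show an N1-H1 bond order of 0.69 and an N4-H4 bond order of 0.37. The ring carbon and its oxygen have an O2-C5 bond order of 1.40. One distance remains, that of the proton on the pyrrolidine nitrogen: the optimised saddle point shows N1-H1 measuring 1.10 Å in the transition state. The forecast of 1.20 Å for N1-H1 ended up 0.10 Å too long. The potential was trained to match ωB97M-V in def2-TZVPD. To agree with DFT on like steps, the energy of the saddle point was lowered by three tenths of a kcal/mol.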